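Question: from the structures alone, how high is the barrier of the step `[CH:8]#[N+:4][NH-:2].COC[C:3]1=[CH:7]CCC1>>COC[C@@:3]12CCC[C@@H:7]1[NH:2][N:4]=[CH:8]2`, how long are its two forming bonds at the transition state, and where on the path does that transition state stand?

The forecaster could see the two reactants, the product, the bonds that change, the level and the medium; it could see no number of the calculation, neither an energy nor a length nor a charge. As drawn, from left to right, this step is a 1,3-dipolar cycloaddition of a nitrile imine to an alkene. Partner A is `[CH:8]#[N+:4][NH-:2]`, which bears N2, N4 and C8, and partner B is `COC[C:3]1=[CH:7]CCC1`, which bears C3 and C7.

Partner A is a chain of three heavy atoms: C8 carries one hydrogen and is triply bonded to N4, and N4 is singly bonded to N2, which carries one hydrogen. N4 bears the formal positive charge and N2 the formal negative one. Partner B is a five-membered carbocycle with one double bond. That double bond joins C3 and C7; C3 carries the methoxymethyl group and C7 carries a hydrogen. C8-C3 forms and N2-C7 forms. C3-C7 drops to a single bond and C8-N4 drops to a double bond. The product holds two five-membered rings that share one bond.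

The forecaster reasoned that only pi bonds would break, so the step should be strongly exergonic and its transition state should sit on the reactant side of the path. The forecaster expected an early transition state with both forming bonds still long. It reasoned that C3 would be the more substituted terminus of the alkene and that C7 would be the freer one. The forecaster thought that C8 would be the more nucleophilic end of partner A, and that it would have to attach at the substituted carbon. The forecaster expected this substitution to push the C8-C3 contact out, so it expected C8-C3 to be somewhat longer than N2-C7. The forecaster argued that the extra substituent and the ring would raise the barrier. It reasoned that the loss of translational and rotational entropy would add to the free-energy barrier. The forecaster thought the methoxymethyl group would be only a weak donor through its saturated carbon and would leave this picture alone.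

The calculation comes next, starting with the geometry of the saddle point. The optimised structure has C8-C3 at 2.30 Å at the transition state, and the forecast of 2.33 Å for C8-C3 came out 0.03 Å too long, which counts as a hit. On the nitrogen side the calculation places N2-C7 at 2.47 Å; the forecast of 2.22 Å for N2-C7 came out 0.25 Å too short. The forecast that C8-C3 would be the longer of the two forming bonds does not hold. The finished ring has C8-C3 at 1.52 Å at the product end of the path and N2-C7 at 1.48 Å.

For how far the bonds have come, the bond orders are of Wiberg's kind, in the IAO basis and the charges are IAO charges, at B3LYP-D3(BJ)/def2-SVP. The two new contacts carry a bond order of 0.25 for C8-C3 at the transition state and a bond order of 0.20 for N2-C7. The bonds already present in the partners carry a bond order of 2.11 for C8-N4, a bond order of 1.61 for C3-C7 and a bond order of 1.48 for N4-N2. The two partners stand at a net charge of -0.01 e on partner A at the transition state and a net charge of 0.01 e on partner B at the transition state. Along the path the bonds change in one stage. C8-C3 has made 25% of its change in bond order at the transition state, and N2-C7 has made 20% of its change in bond order. The two forming bonds have made 23% of their change in bond order on average. The blind forecast that the transition state would be early holds: this is an early transition state.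

Now the energies. Unless the sentence names something else, read every energy as free energy (low modes after Grimme, 1 M) at ωB97M-V/def2-TZVP on geometries from B3LYP-D3(BJ)/def2-SVP in the gas phase and every barrier as measured from the separated molecules. For the deformation of the two molecules, the electronic distortion energy of partner A at B3LYP-D3(BJ)/def2-SVP in the gas phase, 11.4 kcal/mol, is larger than that of partner B, 4.9 kcal/mol. Against this cost stands an electronic interaction energy of -12.0 kcal/mol between the two distorted partners at the transition state at B3LYP-D3(BJ)/def2-SVP in the gas phase. The profile in the same kind of energy shows a barrier of 4.2 kcal/mol at B3LYP-D3(BJ)/def2-SVP in the gas phase, in electronic energy, above the separated molecules. Next comes the medium. At B3LYP-D3(BJ)/def2-SVP, in electronic energy, the SMD (solvation model based on density) continuum model of acetonitrile in place of the gas phase raises the barrier, counted from the separated molecules, by 1.8 kcal/mol. At B3LYP-D3(BJ)/def2-SVP, in electronic energy, the SMD (solvation model based on density) continuum model of toluene in place of the gas phase moves the barrier, counted from the separated molecules, by 0.9 kcal/mol: the two values count as about the same. For the overall step the calculation arrives at a reaction energy of -52.2 kcal/mol at ωB97M-V/def2-TZVP//B3LYP-D3(BJ)/def2-SVP in the gas phase, in free energy (low modes after Grimme, 1 M), between the separate, relaxed molecules of the two sides.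

The height of the free-energy barrier is the last question. On the geometries optimised at B3LYP-D3(BJ)/def2-SVP, the saddle point's and those of the minima on both sides, the barrier in free energy (low modes after Grimme, 1 M) above the separated molecules in the gas phase comes to 15.9 kcal/mol at B3LYP-D3(BJ)/def2-SVP, 22.6 kcal/mol at B3LYP/6-31G(d), 15.7 kcal/mol at PBE0-D3(BJ)/def2-SVP, 19.0 kcal/mol at ωB97X-D/6-311+G(d,p) and 19.4 kcal/mol at ωB97M-V/def2-TZVP. The blind forecast of 24.0 kcal/mol for the barrier in free energy (low modes after Grimme, 1 M) above the separated molecules at ωB97M-V/def2-TZVP//B3LYP-D3(BJ)/def2-SVP in the gas phase came out 4.6 kcal/mol too high.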